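A: The drawing first: `O=C(c1ccccc1)[O:5][C@H:1]1[C@@H:2]([O:11][C@H:9]([CH3:7])[C@H:10]([O:6]C(=O)c2ccccc2)[C@@H:3]1[O:4]C(c1ccccc1)=O)[O:8]C`. Start at the methyl group on O8 and walk inward.

B: O8 leads to C2, a ring carbon that is also bonded to O11 and C1. From C2 the ring runs on through C1, C3, C10 and C9, and the C9-O11 bond completes it.

A: C1 holds O5, C3 holds O4 and C10 holds O6. Each of these oxygens carries a benzoyl group, a carbonyl carbon joined to a benzene ring. C9 holds the methyl carbon C7.

B: Now the numbers for this ring. The structures and energies stem from a neural network potential named OrbMol v2. The atoms stay bonded as drawn from start to end, with every ester in place on its carbon.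

A: What moves, then?

B: The motion is a tetrahydropyran ring leaving its chair.

A: Which way does each group point at the start?

B: The chair is the one in which O8 on C2 is equatorial, O5 on C1 is equatorial, O4 on C3 is equatorial, O6 on C10 is axial and C7 on C9 is equatorial. The path starts from this chair, which need not be the lower one.

A: Where does the path lead?

B: The ring starts as a chair and finishes as a boat-like form. This is the first leg of a ring inversion; the way on to the other chair was not computed.

A: How deep is the ring's pucker along the way?

B: The ring's puckering amplitude moves from 0.57 Å through 0.54 Å at the top of the barrier to 0.70 Å.

A: What does the step cost?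

B: Barriers count from the first minimum, as gas-phase electronic energy. The chair has to cross a barrier of 6.6 kcal/mol. One starting conformer lies behind the barrier.

A: And where does the boat-like form sit?

B: The step ends 3.6 kcal/mol above its start. From there the ring pays 3.0 kcal/mol for the reverse step.

A: What level stands behind these energies?

B: The potential imitates ωB97M-V in def2-TZVPD.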